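`C=[C:5](/[N:2]=[CH:4]\C)[CH:6]=O`

The bond to be made is C6-C4 and the bond to be broken is C5-C6, in the step `C=[C:5](/[N:2]=[CH:4]\C)[CH:6]=O>>C=[C:5]=[N:2][CH:4](C)[CH:6]=O`. By its class are meant the steps of two public data sets, computed anew, that share its pattern of bonds formed, broken and changed in order between the same elements. The reactant, `C=[C:5]([CH:6]=O)/[N:2]=[CH:4]\C`, is an open-chain imine with no ring in it. Its nitrogen, N2, is joined to C4 by a double bond and to C5 by a single bond. C4 carries one hydrogen and a methyl group. C5 is the inner carbon of a carbon-carbon double bond that ends in a terminal methylene, and it also carries the formyl group. C6 is the carbon of that formyl group, and it holds one hydrogen and a double bond to oxygen. Read from the drawing, the formyl group sits on one side of N2 and has to end up on the other. C5-C6 breaks and C6-C4 forms, a shift of the formyl group across the nitrogen, with its hydrogen and oxygen still on C6. No hydrogen passes from one atom to another. The C5-N2 bond rises to a double bond, and the C4-N2 bond drops to a single bond. At the saddle point, the reacting atoms C4, N2, C5 and C6 form a ring of four atoms. The product, `C=[C:5]=[N:2][CH:4](C)[CH:6]=O`, is a ketenimine. New in it are the C6-C4 bond and the C5-N2 double bond, which leaves C5 with two double bonds, one to the methylene carbon and one to N2. C4 now bears four single bonds: to hydrogen, to the methyl group, to the formyl group and to N2. Electronic energies in the gas phase, barriers from the minimum at the reactant end of the path; both levels on geometries from B3LYP-D3(BJ)/def2-SVP. +2.1 kcal/mol: by so much this step's barrier moves from M06-2X/def2-TZVP, 76.8 kcal/mol, to ωB97M-V/def2-TZVP, 78.9 kcal/mol. Among the 135 steps of its class computed alike the median move is +0.7 kcal/mol; between -1.7 kcal/mol and +2.5 kcal/mol lie eight of ten: this step lies inside that span. For a next step of this class computed alike: add the class's median to the barrier at M06-2X/def2-TZVP and allow for 2.4 kcal/mol: in eight of ten or more of these steps the sum lay that near the barrier at ωB97M-V/def2-TZVP. For this step too the sum came within the allowance: 77.5 kcal/mol, 1.4 kcal/mol from its barrier at ωB97M-V/def2-TZVP; taken as it is, the barrier at M06-2X/def2-TZVP misses that at ωB97M-V/def2-TZVP by 2.1 kcal/mol; this step is one of the 135 steps counted.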